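Which bonds form and which break in each? First reaction: `[H]/[N:3]=[N:2]\OC.[H]/[N:5]=[N:8]/[CH3:11]>>CO[N:2]([NH2:3])[NH:5][N:8]=[CH2:11]`. N2-N5 forms, N3-H11 forms, C11-H11 breaks. Second reaction: `[H]/[N:14]=[CH:7]\C.C[C:13](N)=[CH2:12]>>C[C:13]1(N)[NH:14][CH:7](C)[CH2:12]1`. C12-C7 forms, C13-N14 forms, and no bond breaks.

Back to the opening drawing, atom by atom. The left-hand molecule, `[H]/[N:3]=[N:2]\OC`, is a short chain: a nitrogen-nitrogen double bond between N2 and N3, a methoxy group on N2 and a hydrogen on N3. The right-hand molecule, `[H]/[N:5]=[N:8]/[CH3:11]`, has its own nitrogen-nitrogen double bond, between N5 and N8, with a hydrogen on N5 and a methyl group on N8. C11 is the carbon of that methyl group, and H11 is one of its hydrogens. Hydrogens at the start sit on N3, N5, C11 and the carbon of the methoxy group.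

Now follow H11: it sits on C11 at the start and on N3 at the end. N2-N3 drops to a single bond, N8-N5 drops to a single bond, and C11-N8 rises to a double bond. The product, `CO[N:2]([NH2:3])[NH:5][N:8]=[CH2:11]`, carries the methoxy group on N2, and N2 is also bound to N3 and to N5. Bookkeeping at each nitrogen: N3 starts with a double bond to N2 and one hydrogen, and ends with a single bond to N2 and two hydrogens, an amino group. N5 starts with a double bond to N8 and one hydrogen, and ends with single bonds to N2, N8 and its hydrogen. N8 ends bound to N5 and to C11, and C11 is a methylene end. New at the end of this reaction: a row of four nitrogens, N3, N2, N5, N8, and a carbon-nitrogen double bond. The reacting atoms make a ring of six atoms at the saddle point: H11, N3, N2, N5, N8, C11. The methoxy oxygen stays outside that ring.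

On to the second drawing. The left-hand molecule, `[H]/[N:14]=[CH:7]\C`, has a carbon-nitrogen double bond between C7 and N14, with a hydrogen on N14 and a hydrogen and a methyl group on C7. The right-hand molecule, `C[C:13](N)=[CH2:12]`, has a carbon-carbon double bond between C12 and C13. C12 is a methylene end, and C13 bears a methyl group and an amino group. Hydrogens at the start sit on N14, C7, C12, the two methyl groups and the amino group.

C13-C12 drops to a single bond and C7-N14 drops to a single bond. The product, `C[C:13]1(N)[NH:14][CH:7](C)[CH2:12]1`, has a ring of four atoms: C13, N14, C7, C12. Bookkeeping again: C13 ends with four single bonds, to its methyl group, its amino group, C12 and N14. C7 ends bound to its hydrogen, its methyl group, N14 and C12. N14 ends with single bonds to C7, C13 and its hydrogen. Every hydrogen in this drawing stays on the atom that carries it at the start. At the saddle point the reacting atoms form a ring of four atoms, the same four that make up the ring of the product.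

Now the comparison. Each reaction forms two bonds as drawn, and neither drawing has a formal charge on any atom. The first reaction trades two nitrogen-nitrogen double bonds for one carbon-nitrogen double bond, and its product is an open, branched chain. The second reaction uses up a carbon-nitrogen and a carbon-carbon double bond, and its product has a ring and carries no double bond at all. The reacting atoms differ too: five heavy atoms and a hydrogen in the first reaction, three carbons and a nitrogen in the second. Looking at the two drawings side by side, one or more of the bonds that form or break in the first reaction end at a hydrogen atom, in the second reaction none does; both start from two molecules and end as one; the two are paired because their electronic barriers lie within 5.0 kcal/mol, their heavy atoms within three, they share no molecule and are not of one class.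

The level is ωB97M-V/def2-TZVP on geometries from B3LYP-D3(BJ)/def2-SVP in the gas phase throughout; each barrier is counted from the separated molecules. Temperature 298.15 K; zero-point and thermal terms from a frequency calculation at B3LYP-D3(BJ)/def2-SVP.

The barrier of the first reaction, kind by kind, in kcal/mol: 46.0 (electronic energy), 45.8 (with zero-point energy), 44.9 (enthalpy), 57.6 (free energy, harmonic, 1 atm), 56.1 (free energy, low modes after Grimme, 1 M). For the second reaction, in kcal/mol: 45.4 in electronic energy, 46.3 with zero-point energy, 45.4 as an enthalpy, 58.7 as a free energy (harmonic, 1 atm), 57.0 as a free energy (low modes after Grimme, 1 M).

From 1 atm to 1 M both free-energy barriers fall by 1.9 kcal/mol at 298.15 K (RT ln 24.46): in each reaction two molecules become one saddle point. The low modes' treatment after Grimme moves the first reaction's barrier by about +0.4 and the second's by about +0.1 kcal/mol in the last step, apart from the standard state.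

In electronic energy and in free energy (low modes after Grimme, 1 M) alike the two barriers lie within 1.0 kcal/mol of each other. Zero-point energy changes the first reaction's barrier less the second's by -1.1, the step to enthalpy by 0.0, the step to free energy by -0.6 and the last step by +0.2 kcal/mol: -1.5 kcal/mol in all, from +0.6 kcal/mol in electronic energy to -0.9 kcal/mol in free energy (low modes after Grimme, 1 M); a plus raises the first reaction's barrier against the second's. No other step moves the gap as far as zero-point energy does; among pairs of this kind (a hydrogen at the changing bonds in one reaction alone; both from two molecules to one) chosen as this one is, computed alike, in which one step leads at all, it is that step in 57 of every 100. With zero-point energy the first reaction's barrier changes by -0.2 and the second reaction's by +0.9 kcal/mol: the lower step is the first reaction's.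

C11-H11 sits in the methyl group on N8, in the right-hand molecule of the drawing. Counted off the drawings, the first reaction has eight bonds to hydrogen at its start and the second twelve. The first reaction has eight modes above 2,500 cm-1 in the two separate molecules and seven at the saddle point; the second has twelve and twelve; in both the first count equals the number of bonds to hydrogen atoms; in the first reaction one bond to hydrogen breaks, C11-H11, and one such mode is missing at the saddle point; in the second reaction none breaks and none is missing. The modes above 2,500 cm-1 move the first reaction's barrier by -3.9 and the second's by -0.2 kcal/mol: the first reaction's part is the lower; all other modes together move the first's by +3.7 and the second's by +1.1 kcal/mol. In the first reaction all other modes together give back about what the modes above 2,500 cm-1 take. As in 67 of 100 pairs of this kind, the reaction with a hydrogen among the atoms whose bonds form or break has the lower zero-point step; this share is counted over all pairs of the kind, and asks only which zero-point step is the lower.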